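`C[N:5]=[N+:3]=[N-:1].CCC(=O)/[CH:6]=[CH:4]\C>>CCC(=O)[C@@H:6]1[N:1]=[N:3][N:5](C)[C@@H:4]1C`

`C=C[N:5]=[N+:3]=[N-:1].CCC(=O)/[CH:6]=[CH:4]\C>>C=C[N:5]1[N:3]=[N:1][C@H:6](C(=O)CC)[C@@H:4]1C`

As drawn, from left to right, either reaction is a 1,3-dipolar cycloaddition of an azide to an alkene.

What stays the same: the alkene partner in both reactions, a ketone with an ethyl group on one side of the carbonyl carbon and the alkene carbon C6 on the other. C6 is double-bonded to C4, and C4 carries a methyl group, drawn cis to the carbonyl group across C4-C6. The other partner in each is an organic azide, a chain of three nitrogens: N5 carries the substituent, N3 in the middle has the formal plus charge, and terminal N1 has the formal minus charge. The bond changes are the same for the methyl member and the vinyl member. N5-C4 forms and N1-C6 forms, two new bonds; no bond breaks outright. C4-C6 drops to a single bond, N5-N3 drops to a single bond, and N3-N1 is drawn double on both sides. The one change is the group on N5: a methyl group in the methyl member, a vinyl group in the vinyl member. It sits directly on N5, an atom that gains a bond. Each product is a five-membered ring of N5, N3, N1, C6 and C4, a triazoline, with the double bond between N1 and N3, the methyl group on C4, the ketone side chain on C6 and the varied group on N5.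

The two barriers have one kind of zero: the separated molecules; a gap is called only where it is larger than 1.0 kcal/mol; the kind of energy and the medium stay the same throughout: electronic energy, in the gas phase; each structure is the one optimised at B3LYP-D3(BJ)/def2-SVP, whatever the level of its energy.

At M06-2X/def2-TZVP the barrier is 17.9 kcal/mol for the methyl member and 19.3 kcal/mol for the vinyl member; between the two lies a gap of 1.4 kcal/mol, the methyl member being the lower.

For the methyl member the barrier at ωB97M-V/def2-TZVP is 15.9 kcal/mol, for the vinyl member it is 17.0 kcal/mol: the two lie 1.1 kcal/mol apart, and the methyl member has the lower barrier.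

Set against M06-2X/def2-TZVP, ωB97M-V/def2-TZVP moves the methyl member's barrier by -2.0 kcal/mol and the vinyl member's by -2.3 kcal/mol; with its sign, as the vinyl member's barrier less the methyl member's, the gap reads +1.4 kcal/mol and then +1.1 kcal/mol: a move of 0.3 kcal/mol.

Across 490 counted pairs of 505 reactions in this class, a single barrier moves by a median of 2.3 kcal/mol, the gap of a pair by a median of 0.2 kcal/mol, signs left aside; eight of ten gaps keep within 0.4 kcal/mol; of the 271 pairs whose gap is called at M06-2X/def2-TZVP, the order is kept at ωB97M-V/def2-TZVP by 256, turned round by none and too close to call for 15; this pair is among those counted.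

Should a further pair of this class come up, the estimate of the gap at ωB97M-V/def2-TZVP is the gap at M06-2X/def2-TZVP, to within 0.4 kcal/mol in eight cases of ten; a single barrier is another matter: its median move, 2.3 kcal/mol, is at least twice the gap's, 0.2 kcal/mol; none of these numbers says how accurate either level is.

Worked on this pair: a move of 0.3 kcal/mol, within the 0.4 kcal/mol that eight of ten keep; the order of the two holds, with the methyl member the lower at M06-2X/def2-TZVP as at ωB97M-V/def2-TZVP.

How often such an estimate holds was counted on some computed cases of the class; for further cases it may hold less often.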